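Look at `COC(=O)O[c:6]1nc[cH:9][n:3][n:2]1.c1coc([C:7]#[CH:8])c1>>COC(=O)O[c:6]1nc[cH:9][c:7](-c2ccco2)[cH:8]1.[N:3]#[N:2]` and start with what sits on the reacting atoms. On the left you have a six-membered ring with three nitrogen atoms. C6 carries a methyl carbonate group through its oxygen, and its ring neighbours are N2 and the unlabelled ring nitrogen. C9 carries a hydrogen, and its ring neighbours are N3 and an unlabelled ring carbon with its own hydrogen. N2 and N3 are bonded to each other. The second molecule is a terminal alkyne: C7 carries a furan ring, attached at the carbon next to the furan oxygen, and C8 carries a hydrogen. The step drawn here, read from left to right, is a Diels-Alder reaction of a triazine or pyridazine with an alkyne in which dinitrogen leaves in the same kinetic step. From the saddle point the path followed at this level leads down to the aromatic ring and dinitrogen and passes the bicyclic adduct's geometry without stopping at a minimum. Which bonds change, then? Between the two molecules, C6-C8 forms at the hydrogen-bearing end of the alkyne, and C9-C7 forms at its furan-bearing end. Inside the ring, C6-N2 breaks and N3-C9 breaks. What do those two breaks release? N2 and N3, still bonded to each other, leave as `[N:3]#[N:2]`. And what is new in `COC(=O)O[c:6]1[cH:8][c:7](-c2ccco2)[cH:9]cn1`? You now have a six-membered ring with one nitrogen, in which C8 stands where N2 stood and C7 stands where N3 stood. C6 now bears C8, and C9 now bears C7. On geometries from B3LYP-D3(BJ)/def2-SVP throughout: electronic energies in the gas phase, with barriers from the separated molecules. This step's barrier is 23.4 kcal/mol at M06-2X/def2-TZVP and 23.0 kcal/mol at ωB97M-V/def2-TZVP: it moves by -0.4 kcal/mol. For that change the class's median is -0.5 kcal/mol over 296 steps computed alike; eight of ten lie between -1.0 kcal/mol and -0.1 kcal/mol; this step lies inside that span. The class's median move, -0.5 kcal/mol, is slight, and the allowance is what counts; the class's median added to the barrier at M06-2X/def2-TZVP estimates the barrier at ωB97M-V/def2-TZVP for a next step computed alike, 0.5 kcal/mol being the allowance: the sum lay that near in eight of ten or more of the steps counted. Before anything is added, this step's two barriers stand 0.4 kcal/mol apart; the class's median added gives a sum of 22.9 kcal/mol, 0.1 kcal/mol away: within the allowance. This step does not belong to the 296 steps counted.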